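Start with what sits on the reacting atoms of `CC[N+:6](=[CH2:5])[O-:1]`. C5 is a methylene end with two hydrogens, double-bonded to N6. N6 carries a positive formal charge, an ethyl group and O1, and O1 carries the negative formal charge. Now the partner, `C[C:3]#[C:7]C1CCC1`. Its triple bond runs between C3 and C7. C3 bears a methyl group and C7 bears a cyclobutyl ring. You hold a nitrone with two open ends, C5 and O1, and an alkyne whose two ends are different.

How many ways can these ends meet? Two. Path 1 is `CC[N+:6](=[CH2:5])[O-:1].C[C:3]#[C:7]C1CCC1>>CC[N:6]1[CH2:5][C:3](C)=[C:7](C2CCC2)[O:1]1`: C5-C3 forms and O1-C7 forms. Path 2 is `CC[N+:6](=[CH2:5])[O-:1].C[C:3]#[C:7]C1CCC1>>CC[N:6]1[CH2:5][C:7](C2CCC2)=[C:3](C)[O:1]1`: C5-C7 forms and O1-C3 forms. Each way closes a five-membered ring of C5, N6, O1 and the two alkyne carbons. In each, C5-N6 drops to a single bond and C3-C7, drawn triple, drops to a double bond. Path 1 leaves the methyl group on the ring carbon beside C5 and the cyclobutyl ring on the carbon beside O1. Path 2 swaps them.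

Which pairing should one expect from the drawing alone? The forecaster reasoned that a cyclobutyl ring would donate somewhat better than a methyl group. That donation should push electron density toward the remote carbon C3. The forecaster judged that C5 would be the more electrophilic end of the nitrone, so C5 should pair with C3 and O1 with C7. The forecaster argued that the oxygen end would be small and open. It reasoned, mistakenly, that a substituent on the carbon bonding to C5 would end up flanked by the ethyl group on N6; in fact the C5 methylene stands between that carbon and N6. On the forecaster's reasoning, the cyclobutyl ring should go to the carbon that bonds to oxygen. The forecaster expected that path 1 would have the lower barrier.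

Unless the sentence names something else, read every energy as electronic energy at ωB97M-V/def2-TZVP on geometries from B3LYP-D3(BJ)/def2-SVP in the gas phase and every barrier as measured from the separated molecules. On the two barriers, the blind forecast that path 1 would have the lower barrier does not hold: the barrier in electronic energy above the separated molecules at ωB97M-V/def2-TZVP//B3LYP-D3(BJ)/def2-SVP in the gas phase on path 2, 14.6 kcal/mol, and that on path 1, 14.0 kcal/mol, are about the same. How wide is the gap? The barrier in electronic energy above the separated molecules at ωB97M-V/def2-TZVP//B3LYP-D3(BJ)/def2-SVP in the gas phase of path 1 and that of path 2 lie 0.6 kcal/mol apart, which counts as about the same. Does that gap name a path? Path 1 and path 2 lie too close to name a winner.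

Now walk up each path to its saddle point. On both, the reacting atoms form a ring of five atoms at the transition state. For the bonds and charges there, one convention: the bond orders are of Wiberg's kind, in the IAO basis and the charges are IAO charges, at B3LYP-D3(BJ)/def2-SVP. Where does the saddle point stand along the way? The transition state is early in both paths. And the nitrone ends, C5 and O1, with the two forming bonds? The two paths are about the same in the mean share of their change in bond order that the two forming bonds have made, the charge on C5, the charge on O1 and the synchronicity, all at the transition state.

Now turn to the alkyne carbons, the atoms that carry the methyl group and the cyclobutyl ring. What charges do they hold? Where C5 meets C3, the calculation finds a charge of -0.10 e on C3 at the transition state of path 1 beside a charge of 0.00 e on C7. Where C5 meets C7, you read a charge of -0.12 e on C7 at the transition state of path 2 beside a charge of 0.01 e on C3.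

And the products, with the two substituents in their two places? The reaction energy in electronic energy between the separate, relaxed molecules of the two sides at ωB97M-V/def2-TZVP//B3LYP-D3(BJ)/def2-SVP in the gas phase on path 2, -49.3 kcal/mol, and that on path 1, -50.1 kcal/mol, are about the same. For a second pair of barriers, the barrier in electronic energy above the separated molecules at B3LYP-D3(BJ)/def2-SVP in the gas phase on path 2, 9.8 kcal/mol, and that on path 1, 8.9 kcal/mol, are about the same.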